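The forecaster could see the structures of the step and the bonds that change; it could see no number of the calculation. The step as drawn is `[CH3:5][C:3](C)([O:2][C:6](N(/C(C[C@H](OC)C[C@@H](O)C)=C1/C(=O)NC(C1=O)=C(C)C)c1ccccc1)=[O:9])C>>N([C:6](=[O:2])[OH:9])(c1ccccc1)/C(C[C@H](OC)C[C@@H](O)C)=C1/C(NC(=C(C)C)C1=O)=O.[CH2:5]=[C:3](C)C`. This is a loss of isobutene from a tert-butyl carbamate.

In the reactant, C6 is bonded to the nitrogen, to the carbonyl oxygen O9 and to O2, and O2 is bonded to the tertiary carbon C3. C3 carries two methyl groups and the methyl carbon C5, which bears H5. The nitrogen also bears a phenyl group and an alkene carbon, whose double bond reaches a five-membered ring with two carbonyl groups. Between reactant and products, O9-H5 forms, O2-C3 and C5-H5 break, C6-O9 becomes single, and C6-O2 and C3-C5 each rise to a double bond.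

The forecaster pictured a cyclic elimination in which O9 would take H5 from the methyl group. It reasoned that the tertiary center at C3 would stabilise positive charge. The transition state should be strongly polarised, resembling a tert-butyl cation paired with a carbamate anion. The forecaster expected O2-C3 to stretch far ahead of the hydrogen transfer. The forecaster argued that the developing cation would acidify C5, and that O9 would become anionic. H5 should sit between C5 and O9, somewhat closer to C5. The forecaster reasoned that C5-H5 would be only moderately stretched, and that O9-H5 would be long but well developed.

For the barrier, the forecaster reasoned that the phenyl group and the alkylidene dione ring would pull the nitrogen lone pair away from the carbamate. It expected a better leaving group from this, with O9 a slightly weaker base. The forecaster judged that the net effect would be a modest lowering of the barrier compared with a simple alkyl carbamate or a tert-butyl ester. It reasoned that a loosening transition state would add a small entropic effect to the free energy barrier.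

Now the energies. Barriers start from the path's first minimum, in gas-phase free energy (low modes treated after Grimme, 1 atm and 298 K). The source of the structures and energies is OrbMol v2, which is a neural network potential. The potential aims to copy ωB97M-V with def2-TZVPD. The electronic energies were corrected by a small network trained on like steps at the potential's target DFT level. The step comes with a 9.6 kcal/mol reaction energy from start to end of the path, the products staying together as one complex. The computation returns a 34.0 kcal/mol barrier. The blind guess of 33.0 kcal/mol for the barrier lies 1.0 kcal/mol under the calculated value. A single starting conformer lies behind the barrier.

Next comes the transition state itself. GFN2-xTB provided the bond orders, of Wiberg's kind. For the three bonds that form or break, the saddle point shows an O2-C3 bond order of 0.14 at the transition state, a C5-H5 bond order of 0.55 and an O9-H5 bond order of 0.25. Next to these stand a C6-O9 bond order of 1.38, a C6-O2 bond order of 1.52 and a C3-C5 bond order of 1.37.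

The geometries give the lengths. The breaking carbon-oxygen bond appears as O2-C3 measuring 1.47 Å at the reactant end and O2-C3 measuring 2.29 Å in the transition structure. The bond that forms appears as O9-H5 measuring 0.98 Å at the product end and O9-H5 measuring 1.43 Å in the transition structure. The forecast of 1.38 Å for O9-H5 is 0.05 Å shorter than the calculated value. On the carbon side of H5, the optimised structures have C5-H5 at 1.09 Å at the start of the path and C5-H5 measuring 1.24 Å at the transition state. The guess of 1.27 Å for C5-H5 is 0.03 Å longer than the calculated value. Thermal terms come from the potential without the correction.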